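`C[Si](C)(C)O[C:3]1=[CH:8][CH2:1][S:6](=O)(=O)[CH2:5]1`

On or next to the reacting atoms, the drawing shows two oxygens on S6 and a trimethylsilyloxy group on C3, the ring neighbour of C5: `C[Si](C)(C)O[C:3]1=[CH:8][CH2:1][S:6](=O)(=O)[CH2:5]1>>C[Si](C)(C)O[C:3]([CH:8]=[CH2:1])=[CH2:5].O=[S:6]=O`

The step drawn here, read from left to right, is a cheletropic loss of sulfur dioxide from a 3-sulfolene to a diene.

What stands on the left? One molecule, `C[Si](C)(C)O[C:3]1=[CH:8][CH2:1][S:6](=O)(=O)[CH2:5]1`, with a five-membered ring of S6, C1, C8, C3 and C5. C3 and C8 share the ring's double bond, and C8 carries one hydrogen. C1 and C5 are methylene carbons. C1 is bonded to C8, C5 to C3, and each of them to S6.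

What stands on the right? Two molecules. The first, `[CH2:1]=[CH:8][C:3](=[CH2:5])O[Si](C)(C)C`, is an open chain of four carbons in the order C1, C8, C3, C5, with C1 and C5 as its methylene ends. The second, `O=[S:6]=O`, consists of S6 and its two oxygens, and S6 is bonded to no carbon.

Which bonds are gone? C1-S6 breaks and C5-S6 breaks, two bonds in all.

Which bonds are new? No pair of atoms that stood apart on the left is bonded on the right. The change among the carbons lies in the bond types: C1-C8 rises to a double bond, C3-C5 rises to a double bond, and C8-C3 drops to a single bond.

Both levels are run on one set of geometries, from B3LYP-D3(BJ)/def2-SVP; by reaction energy is meant the difference between the separate, relaxed molecules of the two sides; all energies are electronic energies in the gas phase. For this step the calculation gives a reaction energy of 7.4 kcal/mol at B3LYP-D3(BJ)/def2-SVP and of 11.9 kcal/mol at B3LYP-D3(BJ)/def2-TZVP; the shift is +4.5 kcal/mol. Over 493 counted steps of this class, the median shift is +4.1 kcal/mol and eight of ten fall between +2.3 kcal/mol and +5.6 kcal/mol; this step is among those counted and lies inside that span. For a further step in this class, add 4.1 kcal/mol to its reaction energy at B3LYP-D3(BJ)/def2-SVP to estimate the one at B3LYP-D3(BJ)/def2-TZVP, usually to within 1.8 kcal/mol, that span's farthest reach from its median; it is the shift's spread that the margin measures: how near either level comes to the true value is another matter. Applied to this step, the rule turns 7.4 kcal/mol into 11.5 kcal/mol (plus 4.1 kcal/mol), against 11.9 kcal/mol at B3LYP-D3(BJ)/def2-TZVP, a gap of 0.4 kcal/mol, inside the margin.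

How often such an estimate holds was counted on some computed cases of the class; for further cases it may hold less often.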